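`C[CH2:3]C.CN[CH:9](C)[CH:5]=O`

Four atoms, C3, H3, C9 and C5, make up the ring of the reacting atoms at the saddle point of this step: `C[CH2:3]C.CN[CH:9](C)[CH:5]=O>>CN[CH2:9]C.C[CH:3](C)[CH:5]=O`. The bonds that change in this step: a carbon-carbon bond forms, a carbon-hydrogen bond forms, a carbon-carbon bond breaks and a carbon-hydrogen bond breaks; the members of its class, steps that start from two molecules, drawn from a public data set and recomputed here, share this pattern. Of a structure only the changing bonds, and which of them have an atom in common, decide on membership; 10 non-hydrogen atoms is the largest member's size.

One molecule, `C[CH2:3]C`, is propane. The labelled atom C3 is its central carbon, which bears two methyl groups, the hydrogen H3 and one further hydrogen. The other molecule, `CN[CH:9](C)[CH:5]=O`, is an aldehyde with an amine nitrogen on the carbon next to the carbonyl group. C5 is the carbonyl carbon: it is double-bonded to oxygen, carries one hydrogen and is joined to C9. C9 is a saturated carbon that bears a methyl group, one hydrogen and the nitrogen of a methylamino group. That nitrogen carries one hydrogen of its own. No atom in either molecule is drawn with a formal charge. Of the two carbons that exchange substituents, C3 has only carbon and hydrogen neighbours, and C9 has a nitrogen among its neighbours. Two bonds break: C3-H3 breaks in propane, and C5-C9 breaks in the aldehyde. Two bonds form between atoms of the two molecules: C9-H3 forms at the carbon that held the carbonyl group, and C3-C5 forms at the central carbon of propane. In the products, C9 bears the former H3 in place of C5, in the amine `CCNC`, and C3 bears C5 in place of H3, in the aldehyde `CC(C)C=O`.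

Both barriers count from the separated molecules, at B3LYP-D3(BJ)/def2-SVP, with geometries and harmonic frequencies of that level, as ideal gases at 298.15 K and 1 atm each; in this class two molecules meet at the saddle point. A free energy of activation holds more than the electronic barrier: the changes in zero-point energy and thermal enthalpy, and the entropy change times minus the temperature. The electronic barrier of this step, 75.8 kcal/mol, becomes 84.7 kcal/mol in free energy: the correction amounts to +8.9 kcal/mol. The entropy term alone comes to +10.7 kcal/mol: at the saddle point two molecules move as one unit, and free motion has turned into vibration. In the 85 steps counted for this class the median correction is +9.8 kcal/mol, four in five from +8.4 kcal/mol to +11.1 kcal/mol; this step's correction lies inside that range. A margin of 1.4 kcal/mol around the electronic barrier plus 9.8 kcal/mol took in at least four in five of these steps: keep it for a further step. On this step the rule predicts 85.6 kcal/mol, the calculation finds 84.7 kcal/mol, 0.9 kcal/mol away, inside the margin. With the geometries unchanged, a better level, ωB97M-V/def2-TZVP, gives this step an electronic barrier of 85.8 kcal/mol.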